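The reactant `C[C@@]1(CCO)[CH2:9][O:5]1` is an epoxide. Its three-membered ring holds the oxygen O5, the methylene carbon C9 and a fully substituted carbon that carries a methyl group and a hydroxyethyl chain. C9 bears the two hydrogens H9a and H9b and nothing else outside the ring. The methyl group and the chain sit on the neighbouring ring carbon, one bond away from the reacting centre.

Which bonds must change? In `C[C@]1(CCO)[O:5][CH2:9]1>>C[C@]1(CCO)[O+:5]=[C-:9]1.[H][H]` both hydrogens leave C9: C9-H9b breaks, C9-H9a breaks, and the new bond H9b-H9a forms. The products are `C[C@@]1(CCO)[C-:9]=[O+:5]1`, drawn with a negative C9 and a positive O5, and `[H][H]`. The three reacting atoms C9, H9a and H9b make up a ring of three atoms at the transition state.

What would one expect from the structures alone? The forecaster reasoned that loss of both hydrogens from one saturated carbon should be among the most demanding thermal steps of a closed-shell molecule. It reasoned that the carbon left behind would be a high-energy carbene, helped by the ring oxygen only within limits. The barrier was therefore expected to be very high. The forecaster argued that a step leading to so costly a product should have a transition state close to that product. The forecaster thought that the two hydrogens could not leave symmetrically, so that C9-H9b would lengthen ahead of the forming of H9b-H9a. The forecaster held that no intermediate would lie on the way, so the path should run through a single transition state in one go.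

How are the numbers to be read? For the energies, barriers are counted from the minimum at the reactant end of the path; unless something else is named they are given in electronic energy, in the gas phase, at B3LYP-D3(BJ)/def2-SVP. For the bonds, the charges are IAO charges and the bond orders are of Wiberg's kind, in the IAO basis.

Where do the three reacting atoms stand at the start of the stretch? The thing to look at is the distance between the two hydrogens beside the two bonds that hold them to carbon: at 7% of the stretch of the path in which the bonds change the electronic energy at B3LYP-D3(BJ)/def2-SVP in the gas phase is 77.8 kcal/mol above the minimum at the reactant end of the path, with H9b-H9a at 1.33 Å (bond order 0.04), C9-H9b at 1.10 Å (0.87), C9-H9a at 1.45 Å (0.83).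

Where does the top of the path lie? The calculation finds that the transition state comes at 29% of the stretch of the path in which the bonds change. On the position, the blind forecast that the transition state would be late does not hold: judged by how far the bond changes have come, the transition state is early.

How high is that top? The calculation gives a barrier of 93.8 kcal/mol in electronic energy above the minimum at the reactant end of the path at B3LYP-D3(BJ)/def2-SVP in the gas phase. With the second functional on the same geometry it gives a barrier of 96.2 kcal/mol in electronic energy above the minimum at the reactant end of the path at ωB97M-V/def2-TZVP//B3LYP-D3(BJ)/def2-SVP in the gas phase. On the height, the blind forecast of 90.0 kcal/mol for the barrier in electronic energy above the minimum at the reactant end of the path at B3LYP-D3(BJ)/def2-SVP in the gas phase came out 3.8 kcal/mol too low.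

Do the bonds change one after the other? The calculation finds that at the transition state, C9-H9b and H9b-H9a are about equally far along. Along the path, C9-H9b is half changed at 40% of the stretch of the path in which the bonds change, and H9b-H9a is half changed at 42% of that stretch. On the sequence, the blind forecast that C9-H9b would change before H9b-H9a along the path stays open: the calculation does not settle it.

Does the path pause anywhere between its two ends? On its shape, the forecast that the path would run in one stage holds: the path has a single stage.

What remains at the product end? Here the hydrogen pair is the thing to look at, along with its remaining contact to carbon: at 100% of the stretch of the path in which the bonds change the electronic energy at B3LYP-D3(BJ)/def2-SVP in the gas phase is 76.6 kcal/mol above the minimum at the reactant end of the path, with H9b-H9a at 0.77 Å (bond order 0.93), C9-H9b at 2.07 Å (0.06), C9-H9a at 2.71 Å (0.05).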